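The forecaster had the drawn structures, the bonds that change, the level of theory, the medium and the question in front of it. It had no computed number of any kind. The step as drawn is `[CH:2]#[N+:8][CH2-:6].CC(=O)O[CH:7]=[CH2:9]>>CC(=O)O[C@@H:7]1[CH2:6][N:8]=[CH:2][CH2:9]1`. As drawn, from left to right, this step is a 1,3-dipolar cycloaddition of a nitrile ylide to an alkene. Partner A is `[CH:2]#[N+:8][CH2-:6]`, which bears C2, C6 and N8, and partner B is `[CH2:9]=[CH:7]OC(C)=O`, which bears C7 and C9.

Read the drawing the way you would read any scheme. In partner A, C2 carries one hydrogen and is tied to N8 by a triple bond. N8 carries the formal positive charge, and C6 is a methylene end with the formal negative charge. In partner B, C7 carries the acetoxy group through its oxygen, and C9 is the bare methylene end of the double bond. The two partners meet end to end: C2-C9 forms and C6-C7 forms. C9-C7 drops to a single bond. The triple bond of partner A ends up as a double bond in the ring. The product is a five-membered ring with one nitrogen in it and an acetoxy group on one of its carbons.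

From there the forecaster had to work out a barrier and a shape. The forecaster reasoned that a dipole of this kind would react through its own high-lying occupied orbital and would go fastest with electron-poor alkenes. The forecaster judged partner B to be mildly electron-rich at C9 because the acetoxy oxygen would donate into the double bond. The orbital match should then be somewhat worse than with a bare alkene. The barrier was expected to sit modestly above the values for this dipole with simple alkenes.

On the two new bonds, C7 should be the slower end for the anionic C6 to reach, since it carries the acetoxy group and was here mistakenly thought to be the more electron-rich alkene end, which is in fact C9. The forecaster therefore expected C6-C7 to be the long forming bond. C2-C9 should be the shorter one, because C9 should have the enlarged orbital coefficient and C2 should act as the electrophilic partner, though this view of C2 is probably mistaken, since that carbon is usually the nucleophilic end of a nitrile ylide. The forecaster reasoned that a strongly exothermic step should have an early transition state. Both forming bonds should still be well beyond their final lengths there.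

Now the calculation. For everything that comes next, the level is ωB97M-V/def2-TZVP//B3LYP-D3(BJ)/def2-SVP in the gas phase, the energies are given in electronic energy and a barrier is counted from the separated molecules, unless something else is named. The saddle point carries a single imaginary frequency of 428i cm-1. The path has a single stage. The first figure for the climb is a barrier of 4.8 kcal/mol above the separated molecules, in electronic energy at B3LYP-D3(BJ)/def2-SVP in the gas phase. Next comes a barrier of 7.4 kcal/mol above the separated molecules, in electronic energy at ωB97M-V/def2-TZVP//B3LYP-D3(BJ)/def2-SVP in the gas phase. The blind forecast of 12.0 kcal/mol for the barrier in electronic energy above the separated molecules at ωB97M-V/def2-TZVP//B3LYP-D3(BJ)/def2-SVP in the gas phase turned out 4.6 kcal/mol too high. For the whole step, the calculation gives a reaction energy of -78.0 kcal/mol between the separate, relaxed molecules of the two sides, in electronic energy at ωB97M-V/def2-TZVP//B3LYP-D3(BJ)/def2-SVP in the gas phase.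

What does it cost to bring the partners into shape? The electronic distortion energy of partner A at B3LYP-D3(BJ)/def2-SVP in the gas phase, 12.0 kcal/mol, is larger than that of partner B, 4.7 kcal/mol. Set against that stands an electronic interaction energy of -11.8 kcal/mol between the two distorted partners at the transition state at B3LYP-D3(BJ)/def2-SVP in the gas phase.

The frontier orbitals come next, and the calculation places the HOMO of partner A at -5.8 eV at B3LYP-D3(BJ)/def2-SVP and the HOMO of partner B at -7.0 eV at B3LYP-D3(BJ)/def2-SVP. The gap from the HOMO of partner B to the LUMO of partner A at B3LYP-D3(BJ)/def2-SVP, 6.5 eV, is larger than the gap from the HOMO of partner A to the LUMO of partner B at B3LYP-D3(BJ)/def2-SVP, 5.3 eV. Before turning to the atoms, one note on terms: the charges are IAO charges and the bond orders are of Wiberg's kind, in the IAO basis, at B3LYP-D3(BJ)/def2-SVP. How much charge has moved between the partners at the saddle point? Partner A has given up 0.09 e of charge at the transition state, and partner B has taken up 0.09 e of charge at the transition state. Atom by atom, C2 has a charge of -0.23 e on C2 at the reactant end of the path and then a charge of -0.11 e on C2 at the transition state. The alkene carbon with the acetoxy group has a charge of 0.05 e on C7 at the reactant end of the path and then a charge of 0.00 e on C7 at the transition state.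

Now the geometry of the two new bonds. The optimised structure has a C2-C9 distance of 2.38 Å. The forecast of 2.25 Å for C2-C9 turned out 0.13 Å too short, which counts as a hit. The other new bond stands at a C6-C7 distance of 2.45 Å. The forecast of 2.50 Å for C6-C7 turned out 0.05 Å too long, which counts as a hit. For comparison, the finished ring has a C2-C9 distance of 1.51 Å at the product end of the path and a C6-C7 distance of 1.55 Å.

Bond orders tell the same part of the story in another currency. The bond order of C2-C9 at the transition state, 0.27, and that of C6-C7, 0.25, are about the same. The bonds already present in the partners show C9-C7 with a bond order of 1.64 at the transition state and N8-C6 with a bond order of 1.44. C2-C9 has covered 27% of the way to its product bond order, and C6-C7 has covered 25% of the way to its product bond order. On average the two forming bonds stand at 26% of their change in bond order. At the transition state, C2-C9 and C6-C7 are about equally far along. As for where the saddle point stands on the path, the blind forecast that the transition state would be early holds: the transition state is early.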